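`O=[N+]([O-])c1cccc(/[CH:4]=[CH:2]/[CH2:9][O:6][C:3](C(Cl)(Cl)Cl)=[NH:1])c1`

Ring to keep in view: six atoms, N1, C3, O6, C9, C2 and C4, in `O=[N+]([O-])c1cccc(/[CH:4]=[CH:2]/[CH2:9][O:6][C:3](C(Cl)(Cl)Cl)=[NH:1])c1>>O=[N+]([O-])c1cccc([C@@H:4]([NH:1][C:3](C(Cl)(Cl)Cl)=[O:6])[CH:2]=[CH2:9])c1`. At the saddle point they lie in a chair. The reactant is an imidate. C3 carries a trichloromethyl group, a double bond to N1, which has one hydrogen, and a single bond to O6. From O6 the chain runs to the methylene carbon C9 and on to the alkene carbons C2 and C4, trans as drawn. C4 holds a hydrogen and a phenyl ring whose nitro group stands meta to the alkene. C2 has one hydrogen. In the step as drawn, N1-C4 forms, joining the imidate nitrogen to the aryl-bearing alkene carbon, and O6-C9 breaks, cutting the oxygen from its methylene carbon. Around the ring, C3-O6 rises to a double bond, N1-C3 drops to a single bond, C9-C2 rises to a double bond, and C2-C4 drops to a single bond. The product is a secondary amide with a trichloroacetyl group on nitrogen: N1 now bears C4, C3 is a carbonyl carbon with O6 as its oxygen, C9 is the terminal methylene of a vinyl group on C4, and C4 is a new stereocentre.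

Of this reaction's class 39 reactions are computed by us and summarised on a card (the numbers of one class's reactions, counted together); each is, as drawn, a [3,3]-sigmatropic rearrangement of an allylic imidate to an amide (the Overman type); they all start from an allyl trifluoroacetimidate with an (E) aryl or hetaryl group, or a (Z) aryl or hetaryl group on the far end carbon of the allyl part, or an allyl trichloroacetimidate with an (E) aryl or hetaryl group on the far end carbon of the allyl part; of each the card counts the path that passes through a chair-shaped saddle point. The setting: electronic energy, ωB97M-V/def2-TZVP//B3LYP-D3(BJ)/def2-SVP, the gas phase; a barrier is measured from the minimum at the reactant end of the path. The card's median barrier is 32.5 kcal/mol, and eight of ten of its barriers lie between 28.1 kcal/mol and 35.8 kcal/mol. The card's test on itself: each member is left out in turn and given the median of the others; the mean absolute error is 3.2 kcal/mol, and 10% of the estimates lie within two kcal/mol. Without this reaction in the count the card's median, its estimate, is 32.3 kcal/mol. The calculation on this reaction itself puts the barrier at 35.3 kcal/mol. Against the card's middle eight tenths this barrier lies inside the span. At 3.0 kcal/mol too low, the estimate's miss is about as large as the card's mean error of 3.2 kcal/mol. At the saddle point, N1-C4 spans 2.23 Å to 2.30 Å over the card's middle eight tenths, is estimated at 2.26 Å and calculated at 2.23 Å; O6-C9 spans 2.05 Å to 2.11 Å over the card's middle eight tenths, is estimated at 2.07 Å and calculated at 2.04 Å.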